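The step `CO[C:2](=[O:4])[CH-:8][N+:6]#[C:3]C#N>>CO[c:2]1[o:4][c:3](C#N)[n:6][cH:8]1` calls for one new bond, C3-O4, and breaks none of the bonds as drawn. The drawing changes elsewhere too. C2-O4 drops to a single bond. C8-C2 rises to a double bond. The triple bond C3-N6 drops to a double bond. The reactant carries a formal negative charge on C8 and a formal positive charge on N6; its ester group stands on C8 and its cyano group on C3. The product `COc1cnc(C#N)o1` bears no formal charges. Its ring has five members, one oxygen and one nitrogen among them, with a methoxy group and the cyano group attached. As drawn, from left to right, this step is a ring closure of a C-acyl nitrile ylide to an oxazole.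

What stays open is a matter of numbers. How high is the saddle point above `COC(=O)[CH-][N+]#CC#N`? What energy separates the two ends of the step? What does each other level give for these two quantities, and what is the shift against the level of the optimisation?

Here the level is B3LYP-D3(BJ)/def2-SVP in the gas phase, energies are told in electronic energy and a barrier is measured from the reactant at its lowest located minimum, save where something else is named. The saddle point and the minima on both sides were optimised at B3LYP-D3(BJ)/def2-SVP, and each other level below is a single point on those structures. The calculation finds a barrier that comes to 6.9 kcal/mol in electronic energy above the reactant at its lowest located minimum at B3LYP-D3(BJ)/def2-SVP in the gas phase for the ring closure. The step as a whole carries a reaction energy of -22.8 kcal/mol in electronic energy between the reactant and the product, each at its lowest located minimum at B3LYP-D3(BJ)/def2-SVP in the gas phase.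

The first of the other levels is B3LYP/6-31G(d). Here the ring closure has a barrier that comes to 6.4 kcal/mol in electronic energy above the reactant at its lowest located minimum at B3LYP/6-31G(d)//B3LYP-D3(BJ)/def2-SVP in the gas phase. For the whole step, this single point gives a reaction energy of -24.1 kcal/mol in electronic energy between the reactant and the product, each at its lowest located minimum at B3LYP/6-31G(d)//B3LYP-D3(BJ)/def2-SVP in the gas phase. Going from B3LYP-D3(BJ)/def2-SVP to B3LYP/6-31G(d)//B3LYP-D3(BJ)/def2-SVP, in electronic energy in the gas phase, moves the barrier, counted from the reactant at its lowest located minimum, by 0.5 kcal/mol: the two values count as about the same.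

Next comes B3LYP-D3(BJ)/6-31G(d), which shares its basis set with the level before it. The ring closure now shows a barrier that comes to 5.4 kcal/mol in electronic energy above the reactant at its lowest located minimum at B3LYP-D3(BJ)/6-31G(d)//B3LYP-D3(BJ)/def2-SVP in the gas phase. The step as a whole comes out with a reaction energy of -24.8 kcal/mol in electronic energy between the reactant and the product, each at its lowest located minimum at B3LYP-D3(BJ)/6-31G(d)//B3LYP-D3(BJ)/def2-SVP in the gas phase. Going from B3LYP-D3(BJ)/def2-SVP to B3LYP-D3(BJ)/6-31G(d)//B3LYP-D3(BJ)/def2-SVP, in electronic energy in the gas phase, lowers the barrier, counted from the reactant at its lowest located minimum, by 1.5 kcal/mol.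

The remaining level, M06-2X/6-311+G(d,p), brings another functional and another basis set to the same structures. Its single point assigns the ring closure a barrier that comes to 8.8 kcal/mol in electronic energy above the reactant at its lowest located minimum at M06-2X/6-311+G(d,p)//B3LYP-D3(BJ)/def2-SVP in the gas phase. For the whole step it yields a reaction energy of -29.5 kcal/mol in electronic energy between the reactant and the product, each at its lowest located minimum at M06-2X/6-311+G(d,p)//B3LYP-D3(BJ)/def2-SVP in the gas phase. Going from B3LYP-D3(BJ)/def2-SVP to M06-2X/6-311+G(d,p)//B3LYP-D3(BJ)/def2-SVP, in electronic energy in the gas phase, raises the barrier, counted from the reactant at its lowest located minimum, by 1.9 kcal/mol.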